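How high is the barrier when an amide turns about its axis, and which of our amides carries the taller one? We go to the whiteboard and sketch `NCCOc1cc2cccnc2[c:3]([NH:2][C:7](=[O:5])[c:6]2nccc[n:1]2)c1`, molecule A, and then `Fc1c2c(c(/C=C/C3CCC(F)(F)CC3)c[c:10]1[NH:8][C:11]([CH:9]=[CH2:14])=[O:12])OCC2`, molecule B. The step, each time, is a turn about the carbon-nitrogen bond in an N-aryl amide. We start with what is alike: N2 and N8 each hold a hydrogen, a carbonyl carbon and an aromatic ring carbon, and each carbonyl carbon holds one further carbon. A neural network potential named OrbMol v2 gave both energies and geometries. Now we look at what differs. In molecule A, C7 carries a pyrimidine ring through C6, with the ring nitrogen N1 beside C6, and C3 is the quinoline carbon next to the junction carbon that holds the ring nitrogen. An aminoethoxy chain sits further round that same ring. In molecule B, C11 carries a vinyl group through C9, and C10 belongs to a benzene ring, beside the carbon bearing fluorine. That benzene ring is fused to a five-membered ring containing oxygen and also holds an alkenyl chain ending in a difluorocyclohexane ring. The potential imitates ωB97M-V with def2-TZVPD. We follow each amide from one minimum, through a transition state, to the other minimum. One saddle point was computed for each molecule, and more may exist. We take molecule A first. Barriers count from the starting form, in gas-phase electronic energy. We find a saddle point 20.5 kcal/mol above the start for molecule A. A single starting conformer stands behind each barrier. The end of molecule A lies 6.9 kcal/mol above the start. C3 and H2 of molecule A trade places: C3 is on the side of O5 in the first minimum, H2 in the second minimum. In the first minimum C7-N2 of molecule A is 1.36 Å, at the saddle point 1.43 Å, in the second minimum 1.37 Å. The contact H2···N1 of molecule A is 2.2 Å in the first minimum, 3.3 Å in the transition structure and 3.8 Å in the second minimum. A turn about C3-N2 of molecule A comes with the motion, and the group joined through C7-C6 of molecule A turns as well. We move across the board and write down a barrier of 15.1 kcal/mol for molecule B. The end of molecule B lies at 0.4 kcal/mol against the start, which counts as level. The side of O12 of molecule B is held by C10 in the first minimum and by H8 in the second minimum. In the first minimum the torsion angle O12-C11-N8-H8 of molecule B is about 180°, at the transition state 57°, in the second minimum about 0°. The torsion O12-C11-N8-C10 of molecule B reads -65° in the transition state, against about 0° in the first minimum and about -175° in the second minimum. At the saddle point C10 and H8 of molecule B straddle the carbonyl plane and lean toward O12. At the saddle point C11-N8 of molecule B comes to 1.46 Å; it is 1.37 Å in the first minimum and 1.37 Å in the second minimum. The total of the bond angles around N8 of molecule B goes from 360° in the first minimum to about 330° in the transition state and to 359° in the second minimum. In the first minimum C11-C9 of molecule B is 1.49 Å, at the saddle point 1.48 Å, in the second minimum 1.49 Å. C11-O12 of molecule B is 1.21 Å in the first minimum, 1.20 Å in the transition state and 1.22 Å in the second minimum. The tilt about C9-C11, counted from flat, of molecule B moves from about 0° through about 5° in the transition structure to about 5°. N8-C10 of molecule B turns as well on the way. We put the two results side by side. Molecule A has the higher barrier, 5.4 kcal/mol above that of molecule B. Back at the drawings, C7 holds the pyrimidine ring where C11 holds the vinyl group, and N2 holds the quinoline where N8 holds the fused benzene ring. These molecules differ in more than the groups next to the axis.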